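On the dipole side, `C/[N+:2]([CH2-:7])=[CH:1]/C#N`, a cyano group sits on C1, which also bears one hydrogen, and a methyl group sits on N2, the atom between C1 and C7. C7 is a methylene end carrying the formal negative charge, N2 carries the formal positive charge, and a double bond joins N2 to C1. In the alkene, `C1CC1[CH:8]=[CH2:6]`, C8 bears a cyclopropyl group and one hydrogen, and C6 is the terminal methylene carbon of the double bond. The product, `C[N:2]1[CH2:7][C@@H:8](C2CC2)[CH2:6][C@H:1]1C#N`, is a neutral molecule built on a saturated five-membered ring that holds one nitrogen. The step drawn here, read from left to right, is a 1,3-dipolar cycloaddition of an azomethine ylide to an alkene.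

Two bonds form. C1-C6 joins the cyano-bearing carbon of the dipole to the methylene end of the alkene, and C7-C8 joins the methylene end of the dipole to the cyclopropyl-bearing carbon. C6-C8 drops to a single bond. The nitrogen-carbon double bond of the dipole is gone as well, and a single bond stands in its place. Read round the new ring, the atoms run N2, C7, C8, C6, C1. Both C1 and C8 are drawn as stereocentres, each with a defined configuration.

A reaction energy is the difference between the separate, relaxed molecules of the two sides; the two levels differ in how the energy is computed, not in the structures: the geometries are those of B3LYP-D3(BJ)/def2-SVP; the comparison is of electronic energies in the gas phase. This step's reaction energy reads -50.8 kcal/mol at B3LYP/def2-SVP and -58.3 kcal/mol at B3LYP-D3(BJ)/def2-SVP, a shift of -7.5 kcal/mol. In this class, with 449 steps counted, the shift has a median of -8.0 kcal/mol, eight of ten from -9.3 kcal/mol to -6.5 kcal/mol; among those counted, this step lies inside that span. On a further step of the class, take 8.0 kcal/mol off the value at B3LYP/def2-SVP, and the result estimates that step's reaction energy at B3LYP-D3(BJ)/def2-SVP, allowing 1.5 kcal/mol (how far that span reaches from its median); what the margin covers is the shift's spread among the counted steps, not the error of either level. Worked on this step, -50.8 kcal/mol less 8.0 kcal/mol makes -58.8 kcal/mol; the value computed at B3LYP-D3(BJ)/def2-SVP is -58.3 kcal/mol, a gap of 0.5 kcal/mol, inside the margin.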